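The step joins two molecules, `C=CC[N:5]=[N+:8]=[N-:4]` and `C[C:7]([N+](=O)[O-])=[CH2:9]`, to give `C=CC[N:5]1[N:8]=[N:4][CH2:9][C@@:7]1(C)[N+](=O)[O-]`. In the azide, N5 carries the allyl group, N8 is the central nitrogen with the formal positive charge, and N4 is the terminal nitrogen with the formal negative charge. In the nitroalkene, C7 bears both a methyl group and the nitro group, while C9 is an unsubstituted methylene end. The product shows which atoms have met: the substituted nitrogen N5 is bonded to the substituted carbon C7, and the terminal nitrogen N4 is bonded to the methylene carbon C9. Two bonds form, N5-C7 and N4-C9. The bond C7-C9 drops to a single bond, and N5-N8 drops to a single bond as well. C7 ends with four different neighbours and is a stereocentre in the product. At the saddle point the reacting atoms N5, N8, N4, C9 and C7 form a ring of five atoms. The saddle point and the minima on both sides were optimised at B3LYP-D3(BJ)/def2-SVP; every other level enters as a single point on those geometries.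

How high is the barrier of this step, and how does the number differ from one level to another? As a convention, what follows is electronic energy at B3LYP-D3(BJ)/def2-SVP in the gas phase wherever nothing else is named, with each barrier counted from the separated molecules. The geometry's own level yields a barrier of 9.8 kcal/mol in electronic energy above the separated molecules at B3LYP-D3(BJ)/def2-SVP in the gas phase. The same functional and basis set with the D3 term left out gives a barrier of 18.7 kcal/mol in electronic energy above the separated molecules at B3LYP/def2-SVP//B3LYP-D3(BJ)/def2-SVP in the gas phase. Next in the list of levels stands a barrier of 9.4 kcal/mol in electronic energy above the separated molecules at PBE0-D3(BJ)/def2-SVP//B3LYP-D3(BJ)/def2-SVP in the gas phase. With the other basis set, the calculation finds a barrier of 19.1 kcal/mol in electronic energy above the separated molecules at M06-2X/def2-TZVP//B3LYP-D3(BJ)/def2-SVP in the gas phase. The remaining level returns a barrier of 20.0 kcal/mol in electronic energy above the separated molecules at ωB97X-D/def2-TZVP//B3LYP-D3(BJ)/def2-SVP in the gas phase.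

What does each level say about the energy of the reaction as a whole? The computed value at the geometry's own level is a reaction energy in electronic energy between the separate, relaxed molecules of the two sides at B3LYP-D3(BJ)/def2-SVP in the gas phase that comes to -30.1 kcal/mol. The four single-point levels come in the same order, beginning with a reaction energy in electronic energy between the separate, relaxed molecules of the two sides at B3LYP/def2-SVP//B3LYP-D3(BJ)/def2-SVP in the gas phase that comes to -22.4 kcal/mol. Then comes a reaction energy in electronic energy between the separate, relaxed molecules of the two sides at PBE0-D3(BJ)/def2-SVP//B3LYP-D3(BJ)/def2-SVP in the gas phase that comes to -37.8 kcal/mol. After it stands a reaction energy in electronic energy between the separate, relaxed molecules of the two sides at M06-2X/def2-TZVP//B3LYP-D3(BJ)/def2-SVP in the gas phase that comes to -29.1 kcal/mol. The list closes with a reaction energy in electronic energy between the separate, relaxed molecules of the two sides at ωB97X-D/def2-TZVP//B3LYP-D3(BJ)/def2-SVP in the gas phase that comes to -29.8 kcal/mol.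

The shifts of the barrier against the geometry's own level remain. In electronic energy in the gas phase, the change from B3LYP-D3(BJ)/def2-SVP to B3LYP/def2-SVP//B3LYP-D3(BJ)/def2-SVP raises the barrier, counted from the separated molecules, by 9.0 kcal/mol. In electronic energy in the gas phase, the change from B3LYP-D3(BJ)/def2-SVP to PBE0-D3(BJ)/def2-SVP//B3LYP-D3(BJ)/def2-SVP moves the barrier, counted from the separated molecules, by 0.4 kcal/mol, which counts as about the same. In electronic energy in the gas phase, the change from B3LYP-D3(BJ)/def2-SVP to M06-2X/def2-TZVP//B3LYP-D3(BJ)/def2-SVP raises the barrier, counted from the separated molecules, by 9.4 kcal/mol. In electronic energy in the gas phase, the change from B3LYP-D3(BJ)/def2-SVP to ωB97X-D/def2-TZVP//B3LYP-D3(BJ)/def2-SVP raises the barrier, counted from the separated molecules, by 10.2 kcal/mol.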